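Exam question: for the step between a sulfonyl azide and a terminal alkyne, which bonds form, how high is the barrier and where does the transition state lie?

Which groups sit on the reacting atoms can be read from the reaction as drawn, `CS(=O)(=O)[N:3]=[N+:7]=[N-:1].c1cc([C:8]#[CH:9])ccn1>>CS(=O)(=O)[n:3]1[n:7][n:1][cH:9][c:8]1-c1ccncc1`. The azide `CS(=O)(=O)[N:3]=[N+:7]=[N-:1]` is a chain of three nitrogen atoms. One end of the chain, N3, carries the methylsulfonyl group, joined through its sulfur atom, which also bears two oxygen atoms and a methyl group. The middle atom N7 bears the formal positive charge, and the other end, N1, bears the formal negative charge and has no substituent. The alkyne `[CH:9]#[C:8]c1ccncc1` has two carbon atoms joined by the drawn triple bond C8-C9. C8 carries the pyridine ring, joined through the ring carbon across from the ring nitrogen, and C9 carries a hydrogen atom.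

Two bonds form, N3-C8 and N1-C9. The drawing shows no bond that breaks. N3 thus ends up bonded to the carbon that bears the pyridine ring, and N1 to the carbon that bears the hydrogen atom. The product `CS(=O)(=O)[n:3]1[n:7][n:1][cH:9][c:8]1-c1ccncc1` holds a five-membered ring of three nitrogen atoms and two carbon atoms. In that ring the methylsulfonyl group and the pyridine ring stand on neighbouring atoms, N3 and C8, and C9 keeps its hydrogen atom.

The step drawn here, read from left to right, is a 1,3-dipolar cycloaddition of an azide to an alkyne.

For the numbers that come now, the level is B3LYP-D3(BJ)/def2-SVP in the gas phase and the energies are given in electronic energy, unless something else is named; a barrier is counted from the complex of the two partners. The bond orders are of Wiberg's kind, in the IAO basis and the charges are IAO charges. The path has a single stage.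

The pairs to watch along the path are N3 with C8 and N1 with C9. 25% of the way along the stretch of the path in which the bonds change the electronic energy at B3LYP-D3(BJ)/def2-SVP in the gas phase lies 24.0 kcal/mol above the complex of the two partners; N3-C8 measures 2.33 Å (bond order 0.18), N1-C9 measures 2.11 Å (0.29).

Where on the path does the transition state lie? The transition state comes at 31% of the stretch of the path in which the bonds change.

How far have the two forming bonds come at that point? At the transition state the two forming bonds stand, on average, at 24% of their change in bond order; under 40% counts as early and over 60% as late, so it is early; the per cent of the stretch measures something else, the place on the way.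

How high is the barrier? The calculation finds a 24.5 kcal/mol barrier at B3LYP-D3(BJ)/def2-SVP in the gas phase, in electronic energy, above the complex of the two partners. Beside it stands a 27.8 kcal/mol barrier at ωB97M-V/def2-TZVP//B3LYP-D3(BJ)/def2-SVP in the gas phase, in electronic energy, above the complex of the two partners.

The same two pairs, N3 with C8 and N1 with C9, are then the ones to read again. 98% of the way along the stretch of the path in which the bonds change the electronic energy at B3LYP-D3(BJ)/def2-SVP in the gas phase lies 34.2 kcal/mol below the complex of the two partners; N3-C8 measures 1.50 Å (bond order 1.10), N1-C9 measures 1.39 Å (1.27).

At 98% of that stretch the path is not yet at its end: the energy there lies 17.2 kcal/mol above the minimum at the product end of the path. The calculation gives a reaction energy of -51.4 kcal/mol at B3LYP-D3(BJ)/def2-SVP in the gas phase, in electronic energy, between the minima at the two ends of the path.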